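I start with the forecaster's first thought, and with what it saw: `COC(=O)[c:4]1c(=O)o[cH:3][cH:7][cH:5]1.c1csc([CH:9]=[CH2:1])n1>>COC(=O)[C@@:4]12C(=O)O[C@@H:3]([CH:7]=[CH:5]1)[CH2:1][C@H:9]2c1nccs1`. The forecaster pictured the ring as a four-carbon chain with C3 and C4 as its ends. It pictured the vinyl carbons C9 and C1 as the two-carbon partner.

As drawn, from left to right, this step is a Diels-Alder reaction of a 2-pyrone with an alkene. Partner A is `COC(=O)[c:4]1[cH:5][cH:7][cH:3]oc1=O`, which bears C3, C4, C5 and C7, and partner B is `[CH2:1]=[CH:9]c1nccs1`, which bears C1 and C9.

I read the drawing now. The pyrone ring has six atoms. C4 bears the ester group and the lactone carbonyl. C3 bears a hydrogen and the ring oxygen. C9 bears the thiazole ring, and C1 is the terminal carbon of the vinyl group. Two bonds form: C4-C9 and C3-C1. C5-C7 rises to a double bond. C4-C5 and C7-C3 drop to single bonds, and so does C9-C1. I commit to that reading and move on.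

Back to the forecast. The forecaster reasoned that the lactone carbonyl and the ester group would pull density out of the ring. It reasoned that C3 and C4 should be the two most electrophilic sites, but it was mistaken about C4: those groups make C3 and C5 electrophilic, not the carbon that bears them. It judged that C1 should be the most nucleophilic end of the alkene. The forecaster concluded that C3-C1 should lead because it would pair an unhindered electrophilic end with that nucleophilic carbon. It expected C4-C9 to lag because that bond would join two substituted carbons. So the forecaster expected C3-C1 near an ordinary forming-bond distance, and it expected C4-C9 to stay considerably longer.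

The energy came next in that reasoning. The forecaster thought a weakly donating alkene should offer an electron-poor ring only a small charge-transfer gain. It expected a further cost from the loss of delocalization in the ring. It also expected a large entropic penalty for bringing two molecules together. Last came the shape of the saddle point. The forecaster pictured one bond substantially formed and the other still long. It concluded that the transition state should be central.

Now the calculation. I fix the order of my questions: geometry, bond orders, charge, orbitals, energy.

The saddle point has a single imaginary frequency of 543i cm-1. Of the stretching of the two forming bonds in the imaginary mode, C3-C1 makes up 90%. I take C3-C1 now. The optimised structure has C3-C1 at 1.98 Å at the transition state. The forecast of 2.15 Å for C3-C1 is 0.17 Å longer than the calculated value.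

Then the other forming bond. The same structure has C4-C9 at 2.55 Å. The forecast of 2.65 Å for C4-C9 is 0.10 Å longer than the calculated value and counts as a hit.

For scale I go to the product. There the structure has C3-C1 at 1.54 Å at the product end of the path and C4-C9 at 1.59 Å.

How far have the bonds come? By bond order is meant the Wiberg bond order in the IAO basis, by charge the IAO charge, at B3LYP-D3(BJ)/def2-SVP. The saddle point carries a C3-C1 bond order of 0.51 at the transition state and a C4-C9 bond order of 0.21. Inside the ring it carries a C5-C7 bond order of 1.49, a C4-C5 bond order of 1.36 and a C7-C3 bond order of 1.27. The vinyl carbons share a C9-C1 bond order of 1.40. C3-C1 stands at 52% of its change in bond order. C4-C9 stands at 23% of its change in bond order. The two forming bonds have made 37% of their change in bond order on average. The blind forecast that the transition state would be central does not hold: the transition state is early.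

Charge next. Partner B has given up 0.07 e of charge at the transition state. Partner A has taken up 0.07 e of charge at the transition state.

Which frontier pair sits closer? The gap from the HOMO of partner B to the LUMO of partner A at B3LYP-D3(BJ)/def2-SVP, 4.0 eV, is smaller than the gap from the HOMO of partner A to the LUMO of partner B at B3LYP-D3(BJ)/def2-SVP, 5.3 eV.

Now the energy. Barriers are counted from the separated molecules; unless something else is named they are given in free energy (harmonic, 1 M), in the gas phase, at PBE0-D3(BJ)/def2-TZVP//B3LYP-D3(BJ)/def2-SVP.

I begin with the price of bending the two molecules. The electronic distortion energy of partner A at B3LYP-D3(BJ)/def2-SVP in the gas phase, 22.4 kcal/mol, is larger than that of partner B, 10.1 kcal/mol. The 22.4 kcal/mol of electronic energy to distort partner A, the 10.1 kcal/mol of electronic energy to distort partner B and the electronic interaction energy of -24.8 kcal/mol between them add up to the barrier of 7.7 kcal/mol in electronic energy above the separated molecules at B3LYP-D3(BJ)/def2-SVP in the gas phase.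

I look at the whole step next. It comes with a -11.8 kcal/mol reaction energy in free energy (harmonic, 1 M) between the separate, relaxed molecules of the two sides at PBE0-D3(BJ)/def2-TZVP//B3LYP-D3(BJ)/def2-SVP in the gas phase.

One number remains. The calculation arrives at a barrier in free energy (harmonic, 1 M) above the separated molecules at PBE0-D3(BJ)/def2-TZVP//B3LYP-D3(BJ)/def2-SVP in the gas phase that comes to 24.1 kcal/mol. The blind forecast of 30.0 kcal/mol for the barrier in free energy (harmonic, 1 M) above the separated molecules at PBE0-D3(BJ)/def2-TZVP//B3LYP-D3(BJ)/def2-SVP in the gas phase lies 5.9 kcal/mol over the calculated value.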